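The forecaster thought first of a ring closing in one go, with a four-carbon unit meeting a two-carbon unit. Let us put the molecules on the board before we follow that thought: partner A is `[CH2:6]=[CH:7][C:4](=[CH2:2])F`, which bears C2, C4, C6 and C7, and partner B is `[CH2:1]=[C:5]1CCOC1=O`, which bears C1 and C5. As drawn, C1 is an exocyclic methylene carbon on a five-membered lactone ring, and C5 is the ring carbon next to the carbonyl group. In the product C5 carries four carbon neighbours and joins two rings. The fluorine stands on C4. Two new bonds appear in the drawing, C6-C1 forms and C2-C5 forms, and the reacting atoms make up a six-membered ring.

The forecaster reasoned that the carbonyl group next to the alkene pulls electron density out of it. It reasoned that the free methylene end would be the more reactive and more accessible end of that alkene. The forecaster argued that access to the carbon destined to be the spiro centre should be harder, since the lactone ring surrounds it. From both points it expected an unbalanced saddle point, with the bond to the methylene end short and the bond to the substituted carbon long. The forecaster judged that the fluorine would perturb its partner only slightly. For the barrier the forecaster pictured an ordinary pairing of this type as the baseline, and it expected the quaternary centre and the fluorine each to add something on top. Overall the saddle point was expected to be central in character.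

Now we turn to the optimised saddle point, which is exo, and we begin with the bond to the methylene end. There we find C6-C1 measuring 2.09 Å at the transition state. The forecast of 2.15 Å for C6-C1 is 0.06 Å longer than the calculated value and counts as a hit. At the other end of the ring the geometry has C2-C5 measuring 2.47 Å. On this second distance, the forecast of 2.45 Å for C2-C5 is 0.02 Å shorter than the calculated value and counts as a hit.

Lengths alone do not tell us how far the bonding has come, and for that we need a convention: by bond order is meant the Wiberg bond order in the IAO basis, by charge the IAO charge, at B3LYP-D3(BJ)/def2-SVP. In those terms C6-C1 has covered 44% of the way to its product bond order at the transition state, while C2-C5 has covered 27% of the way to its product bond order. Averaging over the pair, the two forming bonds have made 35% of their change in bond order on average. As to where the saddle point lies on the way, the blind forecast that the transition state would be central does not hold: the saddle point is early.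

What remains on the board is the height of the climb. We fix the bookkeeping once: what follows is enthalpy at ωB97M-V/def2-TZVP on geometries from B3LYP-D3(BJ)/def2-SVP in the gas phase wherever nothing else is named, with each barrier counted from the separated molecules. The calculation arrives at a barrier in enthalpy above the separated molecules at ωB97M-V/def2-TZVP//B3LYP-D3(BJ)/def2-SVP in the gas phase that comes to 18.8 kcal/mol. The blind forecast of 19.5 kcal/mol for the barrier in enthalpy above the separated molecules at ωB97M-V/def2-TZVP//B3LYP-D3(BJ)/def2-SVP in the gas phase lies 0.7 kcal/mol over the calculated value and counts as a hit.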